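In `C/[CH:5]=[CH:4]/[CH:3]=[CH:8]/C#N`, a methyl group sits on C5 and a cyano group on C8, the two end carbons of a chain with double bonds at C5-C4 and C3-C8, joined by the single bond C4-C3. In `N#C[C:7]#[CH:1]`, the alkyne carbon C7 carries a cyano group and the alkyne carbon C1 carries a hydrogen atom. The step as drawn is `C/[CH:5]=[CH:4]/[CH:3]=[CH:8]/C#N.N#C[C:7]#[CH:1]>>C[C@H:5]1[CH:4]=[CH:3][C@@H:8](C#N)[CH:1]=[C:7]1C#N`. As drawn, from left to right, this step is a Diels-Alder reaction with an alkyne as the dienophile. The diene is `C/[CH:5]=[CH:4]/[CH:3]=[CH:8]/C#N`, and the alkyne `[CH:1]#[C:7]C#N` is the partner that adds across its two end carbons. Two bonds form. The new bond C5-C7 joins the methyl-bearing end of the diene to the cyano-bearing alkyne carbon. The new bond C8-C1 joins the cyano-bearing end of the diene to the alkyne carbon that carries hydrogen. This pairing places the two cyano groups on C8 and C7, with C1 between them, while the methyl group on C5 stands next to C7. In the same step, C5-C4 and C3-C8 each drop to a single bond and C4-C3 rises to a double bond. C7-C1, a triple bond in the alkyne, is a double bond in the product. At the saddle point, the reacting atoms C5, C4, C3, C8, C1 and C7 form a ring of six atoms. The product `C[C@H:5]1[CH:4]=[CH:3][C@@H:8](C#N)[CH:1]=[C:7]1C#N` is a ring of six carbons, closed by the two new bonds. C5 now bears the methyl group and a hydrogen atom, C8 bears a cyano group and a hydrogen atom, and each is drawn as a stereocentre. C7 bears a cyano group on the ring double bond.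

On geometries from B3LYP-D3(BJ)/def2-SVP throughout: electronic energies in the gas phase, with barriers from the separated molecules. The barrier of this step: 14.1 kcal/mol at B3LYP-D3(BJ)/def2-SVP; 16.8 kcal/mol at B3LYP-D3(BJ)/def2-TZVP; the move, +2.7 kcal/mol. Of its class 78 steps are computed alike: for them that move has a median of +2.5 kcal/mol, and eight of ten lie between +1.6 kcal/mol and +3.1 kcal/mol: this step lies inside that span. What to allow for on a next step of this class computed alike: 0.9 kcal/mol around the barrier at B3LYP-D3(BJ)/def2-SVP with the class's median added, as in eight of ten or more of these steps. Held against this step: the sum, 16.6 kcal/mol, lies 0.2 kcal/mol from the barrier at B3LYP-D3(BJ)/def2-TZVP, 16.8 kcal/mol: inside the allowance.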